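I read the drawing first: `C/[CH:6]=[CH:1]\[CH3:2].C/[CH:8]=[N:3]/O>>C[CH:6]([CH:1]=[CH2:2])[CH:8](C)[NH:3]O`. C6 carries a methyl group. C1 sits between C6 and C2, and C2 is a methyl carbon that holds H2. On the other molecule, C8 carries a methyl group and N3 carries a hydroxyl group.

What must change? C8-C6 forms. N3-H2 forms. C2-H2 breaks. C1-C6 drops to a single bond. C2-C1 rises to a double bond. C8-N3 drops to a single bond. So H2 moves from carbon to nitrogen. Two bonds form and one breaks. C6, C1, C2, H2, N3 and C8 make a ring of six atoms at the transition state.

What should happen, going by the structures alone? The forecaster reasoned that C8 would be only weakly electrophilic. It thought the plain alkene would bring no strong activation either. The forecaster concluded that neither partner had the polarization that would lower the barrier. It guessed a value for the barrier from that. The forecaster reasoned that forming C8-C6 would polarize the allylic system enough to weaken C2-H2. It expected C8-C6 to change before C2-H2. The forecaster inferred from the barrier and a mildly exothermic reaction that the transition state should be central. The forecaster expected one stage through a single saddle point, with no discrete intermediate.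

Now I turn to the calculation. Energies are given in electronic energy at B3LYP-D3(BJ)/def2-SVP in the gas phase, unless something else is named, and a barrier is counted from the complex of the two partners. The bond orders are of Wiberg's kind, in the IAO basis.

Where does the transition state lie? The transition state lies at 50% of the stretch of the path in which the bonds change. The blind forecast that the transition state would be central holds: judged by how far the bond changes have come, the transition state is central.

C8-C6, N3-H2 and C2-H2 are the bonds I watch at that saddle point. 50% into the stretch of the path in which the bonds change, the electronic energy at B3LYP-D3(BJ)/def2-SVP in the gas phase stands at 35.9 kcal/mol above the complex of the two partners; C8-C6 is 2.16 Å long (bond order 0.40), N3-H2 is 1.31 Å long (0.47), C2-H2 is 1.40 Å long (0.42). I compare the two bonds at H2. C2-H2 and N3-H2 are about equally far along at the transition state.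

Now the height. The climb comes out as a barrier of 35.9 kcal/mol in electronic energy above the complex of the two partners at B3LYP-D3(BJ)/def2-SVP in the gas phase. Beside it stands a barrier of 41.4 kcal/mol in electronic energy above the complex of the two partners at ωB97M-V/def2-TZVP//B3LYP-D3(BJ)/def2-SVP in the gas phase. The blind forecast of 37.0 kcal/mol for the barrier in electronic energy above the complex of the two partners at B3LYP-D3(BJ)/def2-SVP in the gas phase lies 1.1 kcal/mol over the calculated value and counts as a hit.

I take the midpoint of each bond in turn. C8-C6 reaches half of its change at 54% of the stretch of the path in which the bonds change. C2-H2 reaches half of its change at 48% of that stretch. N3-H2 reaches half of its change at 49% of that stretch. As to the sequence, the blind forecast that C8-C6 would change before C2-H2 along the path has the numbers leaning against it: they put C2-H2 ahead, though not by enough on every measure for a firm call. The forecast that the path would run in one stage holds: along the path the bonds change in one stage.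

I go on to C8-C6, N3-H2 and C2-H2 once more. 98% into the stretch of the path in which the bonds change, the electronic energy at B3LYP-D3(BJ)/def2-SVP in the gas phase stands at 8.2 kcal/mol above the complex of the two partners; C8-C6 is 1.71 Å long (bond order 0.88), N3-H2 is 1.03 Å long (0.86), C2-H2 is 1.98 Å long (0.05). The point at 98% of that stretch is not the path's end: its energy stands 9.1 kcal/mol above the minimum at the product end of the path. The calculation gives a reaction energy of -0.9 kcal/mol in electronic energy between the minima at the two ends of the path at B3LYP-D3(BJ)/def2-SVP in the gas phase.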